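Bonds to deal with in `COc1ccccc1[C@@H](C)[CH:5]=[O+:3][BH3-:4]>>COc1ccccc1[C@@H](C)[CH2:5][O:3][BH2:4]`: H4-C5 forms and B4-H4 breaks. As drawn, from left to right, this step is a hydride shift from boron to carbon in the Lewis adduct of a borane and a carbonyl compound.

Reading the left side: C5 carries one hydrogen and is joined to O3 by a double bond, O3 is formally positive, B4 is formally negative and holds three hydrogens, one of them H4. On the right both formal charges are gone, C5-O3 drops to a single bond, C5 has two hydrogens and B4 has two. B4 and C5 are both bonded to O3, so H4 moves between two neighbours of the same oxygen. Next to C5 stands a stereocentre with a methyl group and a benzene ring, and the ring has a methoxy group in the ortho position.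

Open questions. How far has H4 travelled at the saddle point? How much of the bonding has changed there? Does charge move on the reacting atoms? How high is the climb, and where does the step end?

Geometry comes first. The reactant has B4-H4 measuring 1.22 Å at the reactant end of the path. The optimised saddle point has 2.07 Å for H4-C5 and 1.25 Å for B4-H4 at the transition state, along with a single imaginary frequency of 235i cm-1. In that mode, H4-C5 makes up 99% of the stretching of the two forming and breaking bonds in the imaginary mode. The product has H4-C5 measuring 1.10 Å at the product end of the path.

Now the bonding. By bond order is meant the Wiberg bond order in the IAO basis, by charge the IAO charge, at B3LYP-D3(BJ)/def2-SVP. The calculation has H4-C5 with a bond order of 0.07 at the transition state and B4-H4 with a bond order of 0.87. Around O3 it has C5-O3 with a bond order of 1.49 and B4-O3 with a bond order of 0.56. How far along the way is that? H4-C5 has covered 5% of the way to its product bond order, and B4-H4 has covered 10% of the way to its product bond order. The two forming and breaking bonds have made 7% of their change in bond order on average, and the transition state is early.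

On to the charges. Boron has -0.26 e on B4 at the reactant end of the path, against -0.20 e on B4 at the transition state. The receiving carbon has 0.28 e on C5 at the reactant end of the path, against 0.33 e on C5 at the transition state. The travelling hydrogen has -0.02 e on H4 at the reactant end of the path and -0.02 e on H4 at the transition state.

That leaves the energies. The level is ωB97M-V/def2-TZVP//B3LYP-D3(BJ)/def2-SVP in the gas phase and the energies are given in electronic energy, unless something else is named; a barrier is counted from the minimum at the reactant end of the path. How high is the climb? The calculation gives a barrier in electronic energy above the minimum at the reactant end of the path at ωB97M-V/def2-TZVP//B3LYP-D3(BJ)/def2-SVP in the gas phase that comes to 14.2 kcal/mol. The path runs in one stage. For the end of the step, the computed figure is a reaction energy in electronic energy between the minima at the two ends of the path at ωB97M-V/def2-TZVP//B3LYP-D3(BJ)/def2-SVP in the gas phase that comes to -36.1 kcal/mol.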